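`Cl[C:6]#[N+:5][O-:1].c1coc([C:8]#[N:7])n1`

Start with the groups on the reacting atoms as drawn: a chlorine sits on carbon C6 of `Cl[C:6]#[N+:5][O-:1]`, and the cyano carbon C8 of `c1coc([C:8]#[N:7])n1` is bonded to an oxazole ring. The product is `Cl[c:6]1[n:5][o:1][c:8](-c2ncco2)[n:7]1`.

As drawn, from left to right, this step is a 1,3-dipolar cycloaddition of a nitrile oxide to a cyano group.

In the nitrile oxide, C6 carries the chlorine and a triple bond to N5, and N5 is bonded to O1; the formal plus charge stands on N5 and the formal minus charge on O1. In the other molecule, C8 is triple-bonded to N7, the end atom of the cyano group, and its ring neighbour is the oxazole carbon that lies between the ring oxygen and the ring nitrogen. Two bonds form: C6-N7 joins the chlorine-bearing carbon to the cyano nitrogen, and O1-C8 joins the oxygen to the cyano carbon. The formal charges of the nitrile oxide are absent from the drawn product. The product's new ring has five atoms, in the sequence C6, N5, O1, C8, N7, with C6-N5 and N7-C8, triple as drawn in the reactants, among its bonds.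

As its zero a barrier has the separated molecules; the barriers told here are electronic energies, all at B3LYP-D3(BJ)/def2-SVP; every structure stays as optimised in the gas phase; a solvent model changes the energy alone. In the gas phase this step's barrier is 7.5 kcal/mol; in a conductor-like polarizable continuum model of toluene it is 9.0 kcal/mol, a shift of +1.5 kcal/mol with the change of medium. Looking at all 66 counted steps of this class, the shift of the barrier has +2.0 kcal/mol as its median and +1.4 kcal/mol to +2.7 kcal/mol as the span of eight in ten; this step, itself counted, lies within that span. With a further step of the class in view, add 2.0 kcal/mol to its barrier in the gas phase to estimate the one in the conductor-like model of toluene; that estimate has a margin of 0.7 kcal/mol, the span's greatest distance from the median; the margin is on the shift alone, not on how true the continuum model is. This step's barrier by the rule is 7.5 kcal/mol plus 2.0 kcal/mol, which is 9.5 kcal/mol, beside 9.0 kcal/mol computed in the conductor-like model of toluene, so that 0.5 kcal/mol lies between the two, inside the margin; with nothing added the gap would be 1.5 kcal/mol.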